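`CC/[CH:6]=[CH:8]/[CH:9]=[CH2:4].N#C/[CH:2]=[CH:5]/Cl`

Student: If a paper quotes a barrier for this cycloaddition, how far does that number depend on the level it was obtained at?

Tutor: Let us look at the bonds before any energy. Two bonds have to be made, and none has to be broken outright: C4-C2 forms and C6-C5 forms. The diene is `CC/[CH:6]=[CH:8]/[CH:9]=[CH2:4]`, with an ethyl group on C6 and a methylene end at C4. Its partner is `N#C/[CH:2]=[CH:5]/Cl`, where C2 carries the cyano group and C5 carries the chlorine. Around the two new bonds the double bonds are rearranged. C4-C9 drops to a single bond, C8-C6 drops to a single bond, and C2-C5 drops to a single bond, while C9-C8 rises to a double bond. What comes out is the cyclohexene `CC[C@H]1C=CC[C@@H](C#N)[C@@H]1Cl`, with the cyano group, the chlorine and the ethyl group on three neighbouring ring carbons.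

At the saddle point the reacting atoms form a ring of six atoms, and the approach is endo. That saddle point, and the minima on both sides of it, were optimised at B3LYP-D3(BJ)/def2-SVP in the gas phase; each of the two other levels is a single point on those same structures.

Now your question splits in two. What does going from the level of the geometries to each other level do to the barrier? And how high is the barrier at each of them?

A convention comes before the energies: energies are given in electronic energy at B3LYP-D3(BJ)/def2-SVP in the gas phase, unless something else is named, and a barrier is counted from the separated molecules.

Take the shifts one level after another. Set against B3LYP-D3(BJ)/def2-SVP, M06-2X/def2-TZVP//B3LYP-D3(BJ)/def2-SVP raises the barrier, counted from the separated molecules, by 5.6 kcal/mol, both in electronic energy in the gas phase. Then the third level: set against B3LYP-D3(BJ)/def2-SVP, ωB97X-D/def2-TZVP//B3LYP-D3(BJ)/def2-SVP raises the barrier, counted from the separated molecules, by 8.0 kcal/mol, both in electronic energy in the gas phase.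

With the shifts told, the barriers themselves can stand side by side, in the same order of levels: on the geometries optimised at B3LYP-D3(BJ)/def2-SVP, the saddle point's and those of the minima on both sides, the barrier in electronic energy above the separated molecules in the gas phase comes to 13.0 kcal/mol at B3LYP-D3(BJ)/def2-SVP, 18.6 kcal/mol at M06-2X/def2-TZVP and 21.0 kcal/mol at ωB97X-D/def2-TZVP.

You may also ask what the same three levels give for the energy of the whole reaction, from the two separate molecules to the cyclohexene. At the level of the geometries the calculation finds a reaction energy in electronic energy between the separate, relaxed molecules of the two sides at B3LYP-D3(BJ)/def2-SVP in the gas phase that comes to -44.8 kcal/mol. The second level yields a reaction energy in electronic energy between the separate, relaxed molecules of the two sides at M06-2X/def2-TZVP//B3LYP-D3(BJ)/def2-SVP in the gas phase that comes to -44.7 kcal/mol. For the third level the result is a reaction energy in electronic energy between the separate, relaxed molecules of the two sides at ωB97X-D/def2-TZVP//B3LYP-D3(BJ)/def2-SVP in the gas phase that comes to -45.3 kcal/mol.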